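`CCC[C:7]1=[C:3](C)[CH2:9][N:5]=[N:6][CH2:1]1`

The bonds C9-N5 and C1-N6 must break in `CCC[C:7]1=[C:3](C)[CH2:9][N:5]=[N:6][CH2:1]1>>CCC[C:7]([C:3](C)=[CH2:9])=[CH2:1].[N:5]#[N:6]`. As drawn, the reactant is a ring of six atoms, C7, C3, C9, N5, N6 and C1, with a methyl group on C3 and a propyl chain on C7. Four further bonds change order: C9-C3 rises to a double bond, C7-C1 rises to a double bond, C3-C7 drops to a single bond, and N6-N5 rises to a triple bond. The two nitrogen atoms leave the ring as one molecule, and the carbons C1, C7, C3 and C9 remain in one chain, with the methyl group and the propyl chain still in place. As drawn, from left to right, this step is a retro-Diels-Alder loss of dinitrogen from a 3,6-dihydropyridazine to a diene.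

The saddle point and the minima on both sides were optimised at B3LYP-D3(BJ)/def2-SVP, and every other level named below is a single point on those geometries. How high does the saddle point stand above the ring, what energy separates the two sides of the reaction, and how far do these numbers differ from level to level?

What follows is electronic energy at B3LYP-D3(BJ)/def2-SVP in the gas phase wherever nothing else is named, with each barrier counted from the reactant at its lowest located minimum. Passing the saddle point takes a barrier of 12.3 kcal/mol in electronic energy above the reactant at its lowest located minimum at B3LYP-D3(BJ)/def2-SVP in the gas phase. Between the ring and the two products, the calculation finds a reaction energy of -29.3 kcal/mol in electronic energy between the separate, relaxed molecules of the two sides at B3LYP-D3(BJ)/def2-SVP in the gas phase.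

Next comes M06-2X/6-311+G(d,p), the first of the single points. Here the climb to the saddle point comes to a barrier of 14.2 kcal/mol in electronic energy above the reactant at its lowest located minimum at M06-2X/6-311+G(d,p)//B3LYP-D3(BJ)/def2-SVP in the gas phase. For the ring and its two products, the same single points yield a reaction energy of -34.5 kcal/mol in electronic energy between the separate, relaxed molecules of the two sides at M06-2X/6-311+G(d,p)//B3LYP-D3(BJ)/def2-SVP in the gas phase. Set against the level of the geometries, going from B3LYP-D3(BJ)/def2-SVP to M06-2X/6-311+G(d,p)//B3LYP-D3(BJ)/def2-SVP, in electronic energy in the gas phase, raises the barrier, counted from the reactant at its lowest located minimum, by 1.9 kcal/mol.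

The next single points use a second basis set. What do they give for this saddle point? The climb now stands at a barrier of 14.1 kcal/mol in electronic energy above the reactant at its lowest located minimum at M06-2X/def2-TZVP//B3LYP-D3(BJ)/def2-SVP in the gas phase. The diene and dinitrogen, taken against the ring, come with a reaction energy of -36.1 kcal/mol in electronic energy between the separate, relaxed molecules of the two sides at M06-2X/def2-TZVP//B3LYP-D3(BJ)/def2-SVP in the gas phase. Measured from the geometries' own level, going from B3LYP-D3(BJ)/def2-SVP to M06-2X/def2-TZVP//B3LYP-D3(BJ)/def2-SVP, in electronic energy in the gas phase, raises the barrier, counted from the reactant at its lowest located minimum, by 1.8 kcal/mol.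

The remaining single points keep that basis set and bring in another functional. They place the saddle point at a barrier of 16.0 kcal/mol in electronic energy above the reactant at its lowest located minimum at ωB97X-D/def2-TZVP//B3LYP-D3(BJ)/def2-SVP in the gas phase. The two sides of the reaction are separated by a reaction energy of -33.0 kcal/mol in electronic energy between the separate, relaxed molecules of the two sides at ωB97X-D/def2-TZVP//B3LYP-D3(BJ)/def2-SVP in the gas phase. Against the geometries' own level once more, going from B3LYP-D3(BJ)/def2-SVP to ωB97X-D/def2-TZVP//B3LYP-D3(BJ)/def2-SVP, in electronic energy in the gas phase, raises the barrier, counted from the reactant at its lowest located minimum, by 3.7 kcal/mol.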